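`CO[C:2](=[O:8])[N-:5][N+:9]#[C:1]c1cc(F)cc(F)c1`

C1-O8 has to be made, and no bond is drawn as breaking, in this change: `CO[C:2](=[O:8])[N-:5][N+:9]#[C:1]c1cc(F)cc(F)c1>>CO[c:2]1[o:8][c:1](-c2cc(F)cc(F)c2)[n:9][n:5]1`. As drawn, from left to right, this step is a ring closure of an N-acyl nitrile imine to a 1,3,4-oxadiazole. The ring closes through the carbonyl oxygen of the alkoxycarbonyl group on nitrogen, not through that group's alkoxy oxygen.

What else can be read off the drawing before any energy is asked for? The reactant carries a negative formal charge on N5 and a positive one on N9. C1-N9 is drawn triple on the left and C2-O8 is drawn double; on the right both stand in the ring, and N5-C2 stands there as well. The product carries a five-membered ring. The difluorophenyl group sits on C1 and the methoxy group on C2.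

Three questions stay open. How high is the saddle point between these two structures? Does that height depend on the kind of energy quoted? And where does the step lead once the ring is closed?

A height needs its terms: the level is ωB97M-V/def2-TZVP//B3LYP-D3(BJ)/def2-SVP in the gas phase, the energies are given in electronic energy and a barrier is counted from the reactant at its lowest located minimum, unless something else is named. The step has to pass a barrier of 9.2 kcal/mol above the reactant at its lowest located minimum, in electronic energy at ωB97M-V/def2-TZVP//B3LYP-D3(BJ)/def2-SVP in the gas phase.

That figure is the bare electronic one. What remains of it once the vibrations receive their zero-point energy? The calculation has a barrier of 8.8 kcal/mol above the reactant at its lowest located minimum, in electronic energy with zero-point energy at ωB97M-V/def2-TZVP//B3LYP-D3(BJ)/def2-SVP in the gas phase. Heat comes next, and a careful reader asks for the enthalpy as well. Here the step shows a barrier of 8.1 kcal/mol above the reactant at its lowest located minimum, in enthalpy at ωB97M-V/def2-TZVP//B3LYP-D3(BJ)/def2-SVP in the gas phase. And the free energy, with every vibration taken as harmonic? Quoted that way, the step has a barrier of 10.1 kcal/mol above the reactant at its lowest located minimum, in free energy (harmonic, 1 atm) at ωB97M-V/def2-TZVP//B3LYP-D3(BJ)/def2-SVP in the gas phase.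

The softest vibrations deserve a second look. The treatment of low modes after Grimme places each vibration's entropy between that of a harmonic oscillator and that of a free rotor, the softer the vibration the closer to the rotor, while zero-point energy and enthalpy stay harmonic. Treated that way, the step stands at a barrier of 9.6 kcal/mol above the reactant at its lowest located minimum, in free energy (low modes after Grimme, 1 atm) at ωB97M-V/def2-TZVP//B3LYP-D3(BJ)/def2-SVP in the gas phase.

One choice is still open: does the standard state touch the figure? With harmonic vibrations, the other standard state gives a barrier of 10.1 kcal/mol above the reactant at its lowest located minimum, in free energy (harmonic, 1 M) at ωB97M-V/def2-TZVP//B3LYP-D3(BJ)/def2-SVP in the gas phase. With the low modes after Grimme, the same switch gives a barrier of 9.6 kcal/mol above the reactant at its lowest located minimum, in free energy (low modes after Grimme, 1 M) at ωB97M-V/def2-TZVP//B3LYP-D3(BJ)/def2-SVP in the gas phase.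

Where, then, does the ring closure lead? The step has a reaction energy of -28.2 kcal/mol between the minima at the two ends of the path, in electronic energy at ωB97M-V/def2-TZVP//B3LYP-D3(BJ)/def2-SVP in the gas phase. The step shows a reaction energy of -19.4 kcal/mol between the minima at the two ends of the path, in electronic energy at B3LYP-D3(BJ)/def2-SVP in the gas phase.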